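How high is the barrier for `CC(C)(C)[C@@:2]1(C)[CH:3]=[CH:7][CH2:9][S:8]1(=O)=O>>CC(C)(C)/[C:2](C)=[CH:3]/[CH:7]=[CH2:9].O=[S:8]=O`, and what does its transition state look like?

The first thought of a forecaster holding only these structures was that the ring would give up sulfur dioxide in one transition state, with no intermediate expected on the way. Before going further, let us read the drawing slowly, since everything else rests on it.

As drawn, from left to right, this step is a cheletropic loss of sulfur dioxide from a 3-sulfolene to a diene. The reactant holds a five-membered ring. C2 carries a methyl group and a tert-butyl group, and it is bonded to S8. C9 is a plain methylene, also bonded to S8, and S8 carries two oxygens. The bonds C2-S8 and C9-S8 break. C2-C3 and C7-C9 each rise to a double bond, and C3-C7 drops to a single bond.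

Now back to the forecast, with the drawing in view. The forecaster reasoned that the two groups on C2 would press on the sulfur and its oxygens in the reactant, and that stretching C2-S8 would bring relief at once. It also reasoned that a fully substituted carbon would tolerate positive or radical-like character better than a methylene would. The forecaster inferred an uneven transition state, with C2-S8 clearly longer than C9-S8. C2-S8 was expected to be well on the way to breaking, and C9-S8 was expected to be only moderately stretched. The forecaster judged that the tert-butyl group should destabilise the reactant more than the transition state and so push the barrier down. The forecaster concluded that the transition state would still be central overall.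

So much for reasoning from the drawing. Let us take the energies next, and then the geometry. Barriers are counted from the reactant at its lowest located minimum; unless something else is named they are given in electronic energy, in the gas phase, at ωB97M-V/def2-TZVP//B3LYP-D3(BJ)/def2-SVP. The whole step comes with a 15.9 kcal/mol reaction energy in electronic energy between the separate, relaxed molecules of the two sides at ωB97M-V/def2-TZVP//B3LYP-D3(BJ)/def2-SVP in the gas phase. For the climb to the transition state, the calculation gives a barrier in electronic energy above the reactant at its lowest located minimum at ωB97M-V/def2-TZVP//B3LYP-D3(BJ)/def2-SVP in the gas phase that comes to 33.1 kcal/mol. The blind forecast of 31.0 kcal/mol for the barrier in electronic energy above the reactant at its lowest located minimum at ωB97M-V/def2-TZVP//B3LYP-D3(BJ)/def2-SVP in the gas phase lies 2.1 kcal/mol under the calculated value.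

Now look at the two bonds to sulfur, one at a time. At C2, the optimised structures have C2-S8 measuring 1.90 Å at the reactant end of the path and C2-S8 measuring 2.48 Å at the transition state. The forecast of 2.60 Å for C2-S8 is 0.12 Å longer than the calculated value and counts as a hit. At the methylene end, the same structures have C9-S8 measuring 1.84 Å at the reactant end of the path and C9-S8 measuring 2.26 Å at the transition state. The forecast of 2.25 Å for C9-S8 is 0.01 Å shorter than the calculated value and counts as a hit. Set side by side, C9-S8 at the transition state, 2.26 Å, is shorter than C2-S8, 2.48 Å.

Lengths are only one way of looking at a bond, so let us also count the bonding that remains. Charges are IAO charges and bond orders are Wiberg bond orders in the IAO basis, at B3LYP-D3(BJ)/def2-SVP. At the saddle point the calculation has C2-S8 with a bond order of 0.26 at the transition state and C9-S8 with a bond order of 0.38. Along the carbon chain it has C2-C3 with a bond order of 1.35, C7-C9 with a bond order of 1.35 and C3-C7 with a bond order of 1.51. The sulfur atom carries 1.86 e on S8 at the reactant end of the path and then 1.47 e on S8 at the transition state.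

That leaves your second question, the look of the transition state. Along the path the bonds change in one stage. C2-S8 has covered 66% of the way to its product bond order at the transition state, and C9-S8 has covered 50% of the way to its product bond order. On average the two breaking bonds stand at 58% of their change in bond order. The blind forecast that the transition state would be central holds: the saddle point is central.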